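`COC(=O)[N-:8][N+:1](C)=[CH2:9].FC(F)[C:5]#[CH:6]`

Question: what changes in the cycloaddition of an azomethine imine to a terminal alkyne when the group on C5 is difluoromethyl in one member and 1,3-dioxolan-2-yl in the other?

The reaction as drawn for the difluoromethyl member is `COC(=O)[N-:8][N+:1](C)=[CH2:9].FC(F)[C:5]#[CH:6]>>COC(=O)[N:8]1[N:1](C)[CH2:9][CH:6]=[C:5]1C(F)F`. The azomethine imine `[CH2:9]=[N+:1](C)[N-:8]C(=O)OC` is common to both members: a methyl group sits on N1, the methoxycarbonyl group sits on N8, and C9 is a methylene end. Its partner is `[CH:6]#[C:5]C(F)F` in one member and `[CH:6]#[C:5]C1OCCO1` in the other. Both alkynes are terminal, with hydrogen on C6 and the varied group on C5. Two bonds form, C9-C6 and N8-C5, and C9-N1 drops to a single bond while C5-C6 drops from a triple to a double bond. The varied group therefore stands directly on an atom that gains a bond.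

From these structures the forecaster reasoned that the difluoromethyl group would draw electrons strongly from C5 and suit attack by N8, though it was probably mistaken about the site, as such a group usually makes the far carbon, C6, the more electrophilic one. It reasoned that the 1,3-dioxolan-2-yl group should withdraw more weakly and that its ring should reach toward the incoming dipole. The forecaster mistakenly thought that the oxygen lone pairs might also donate slightly toward C5; the saturated acetal carbon keeps them out of conjugation with the alkyne. The forecaster concluded that the difluoromethyl member should have the lower barrier. The forecaster thought that the dipole was only moderately nucleophilic and that both groups would withdraw electrons; it reasoned that these two points should keep the gap between the members in check.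

The setting, unless another is named: electronic energy, ωB97M-V/def2-TZVP//B3LYP-D3(BJ)/def2-SVP, the gas phase, with a barrier measured from the complex of the two partners. The blind forecast that the difluoromethyl member would have the lower barrier holds: the barrier in electronic energy above the complex of the two partners at ωB97M-V/def2-TZVP//B3LYP-D3(BJ)/def2-SVP in the gas phase for the 1,3-dioxolan-2-yl member, 12.0 kcal/mol, is higher than that for the difluoromethyl member, 10.7 kcal/mol. As for the size of the gap, the blind forecast of 1.5 kcal/mol for the gap by which the difluoromethyl member would lie below the other, both barriers taken in electronic energy above the complex of the two partners at ωB97M-V/def2-TZVP//B3LYP-D3(BJ)/def2-SVP in the gas phase, came out 0.2 kcal/mol too large, which counts as a hit. Set member against member, the barrier in electronic energy above the complex of the two partners at ωB97M-V/def2-TZVP//B3LYP-D3(BJ)/def2-SVP in the gas phase of the 1,3-dioxolan-2-yl member lies 1.3 kcal/mol above that of the difluoromethyl member.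

How far have C9-C6 and N8-C5 come at the transition state, and what charges do the reacting atoms carry? The charges are IAO charges and the bond orders are of Wiberg's kind, in the IAO basis, at B3LYP-D3(BJ)/def2-SVP. In the optimised structures, the transition state is early in both members. Turning to the two forming bonds and the atoms they join, the two members are about the same in the mean share of their change in bond order that the two forming bonds have made, the charge on C9, the charge on N8, the charge on C5 and the synchronicity, all at the transition state.

C6 is the alkyne carbon next to C5, and it is the atom that meets C9. At this atom, the charge on C6 at the transition state of the difluoromethyl member, -0.23 e, is more positive than that at the transition state of the 1,3-dioxolan-2-yl member, -0.26 e.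

The step ends at the ring products `COC(=O)N1C(C(F)F)=CCN1C` and `COC(=O)N1C(C2OCCO2)=CCN1C`. For these two ends of the path, the reaction energy in electronic energy between the minima at the two ends of the path at ωB97M-V/def2-TZVP//B3LYP-D3(BJ)/def2-SVP in the gas phase for the difluoromethyl member, -61.5 kcal/mol, and that for the 1,3-dioxolan-2-yl member, -60.9 kcal/mol, are about the same.

Two further barriers belong beside these, each taken with the method that produced the geometries. The difluoromethyl member has a 7.9 kcal/mol barrier in electronic energy above the complex of the two partners at B3LYP-D3(BJ)/def2-SVP in the gas phase for the difluoromethyl member. The 1,3-dioxolan-2-yl member comes to a 9.1 kcal/mol barrier in electronic energy above the complex of the two partners at B3LYP-D3(BJ)/def2-SVP in the gas phase for the 1,3-dioxolan-2-yl member.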